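The forecaster had before it only the drawn structures, the list of bonds that change, the level and the medium; no energy, length or bond order of the calculation was available to it. The reaction is `O=[C:3]1[C@H]2[N:1]([CH2:4]1)[CH2:2]2>>O=[CH:3][C@H]1[N+:1]([CH2-:4])=[CH:2]1`. The reactant `O=[C:3]1[CH2:4][N:1]2[CH2:2][C@@H]12` holds a four-membered ring with a ketone group, fused to a three-membered ring that contains N1 and C2. In this step C3-C4 breaks, which opens the four-membered ring. C2-H2 breaks and C3-H2 forms, so the hydrogen moves from the carbon of the small ring to the carbonyl carbon, which becomes an aldehyde carbon. In the product `[CH2-:4][N+:1]1=[CH:2][C@H]1[CH:3]=O` the three-membered ring is kept, N1 bears a formal positive charge and is drawn with a double bond to C2, and C4 remains on N1 as a methylene end with a formal negative charge. The reacting atoms form a ring of five atoms at the transition state.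

The forecaster reasoned that a double bond inside a three-membered ring would be costly. It reasoned further that a separated pair of charges with no stabilizing group on the anionic carbon should be poorly tolerated in a medium without solvent. The product was therefore expected to lie high above the reactant, and the transition state was expected to look like the product. For the migrating hydrogen the forecaster pictured a bent arrangement in which both partial bonds would be stretched, and it expected the forming bond to carbon to be the shorter of the two. The barrier was expected to reflect both the shift through a constrained geometry and the charge separation that would be created.

The geometry comes before the energies. At the start the calculation gives C2-H2 at 1.10 Å at the reactant end of the path and C3-C4 at 1.54 Å. The saddle point shows C3-H2 at 1.24 Å and C3-C4 at 1.76 Å and C2-H2 at 1.86 Å at the transition state. The hydrogen ends with C3-H2 at 1.12 Å at the product end of the path. On the meaning of the next quantities, charges are IAO charges and bond orders are Wiberg bond orders in the IAO basis, at B3LYP-D3(BJ)/def2-SVP. For the hydrogen transfer the calculation gives that C2-H2 has made 80% of its change in bond order at the transition state and that C3-H2 has made 73% of its change in bond order. For the ring opening, C3-C4 has made 29% of its change in bond order. As for the sequence, along the path C2-H2 and C3-H2 change together, and along the path C3-C4 lags behind C3-H2. The path runs in one stage. The charges at the carbonyl carbon are those of C3 with a charge of 0.36 e at the reactant end of the path and of C3 with a charge of 0.22 e at the transition state.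

The question of the height remains. On the convention, what follows is electronic energy at ωB97M-V/def2-TZVP on geometries from B3LYP-D3(BJ)/def2-SVP in the gas phase wherever nothing else is named, with each barrier counted from the minimum at the reactant end of the path. The calculation gives that the same saddle point gives a barrier in electronic energy above the minimum at the reactant end of the path in the gas phase of 81.3 kcal/mol at B3LYP-D3(BJ)/def2-SVP, 87.3 kcal/mol at M06-2X/def2-TZVP and 87.5 kcal/mol at ωB97M-V/def2-TZVP. Between the two ends it gives a reaction energy of 46.2 kcal/mol in electronic energy between the minima at the two ends of the path at ωB97M-V/def2-TZVP//B3LYP-D3(BJ)/def2-SVP in the gas phase.

The guesses can now be taken one by one. On the placement of the saddle point, the blind forecast that the transition state would be late holds: the transition state is late. On the forming bond, the blind forecast of 1.32 Å for C3-H2 at the transition state came out 0.08 Å too long, which counts as a hit. On the breaking bond to hydrogen, the forecast of 1.40 Å for C2-H2 came out 0.46 Å too short. On the height, the blind forecast of 52.0 kcal/mol for the barrier in electronic energy above the minimum at the reactant end of the path at ωB97M-V/def2-TZVP//B3LYP-D3(BJ)/def2-SVP in the gas phase came out 35.5 kcal/mol too low.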